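The dipole partner, `c1ccc([N+:3](=[CH2:4])[O-:5])cc1`, carries a phenyl group on N3, and N3 is bonded to the unsubstituted methylene end C4 and to the oxygen O5. N3 bears the formal positive charge and O5 the negative one. The alkene partner, `C/[CH:9]=[CH:8]\C(F)(F)F`, carries a methyl group on C9 and a trifluoromethyl group on C8. The reaction as drawn is `c1ccc([N+:3](=[CH2:4])[O-:5])cc1.C/[CH:9]=[CH:8]\C(F)(F)F>>C[C@@H:9]1[CH2:4][N:3](c2ccccc2)[O:5][C@@H:8]1C(F)(F)F`. As drawn, from left to right, this step is a 1,3-dipolar cycloaddition of a nitrone to an alkene. Two bonds form, C4-C9 and O5-C8, and a five-membered ring closes. C4-N3 drops to a single bond, and C9-C8 drops to a single bond. In the product `C[C@@H:9]1[CH2:4][N:3](c2ccccc2)[O:5][C@@H:8]1C(F)(F)F`, N3 keeps the phenyl group, C9 the methyl group and C8 the trifluoromethyl group.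

From the structures one would expect the trifluoromethyl group to lower the alkene frontier orbitals and help the interaction with the nitrone. The forecaster reasoned that the methyl group on C9 would work against this polarization. It thought that the phenyl group on N3 would delocalize the dipole and raise the barrier. An internal alkene should have a barrier above that of a terminal electron-poor one. For the overall energy, the forecaster reasoned that turning a carbon-carbon pi bond and the nitrone pi system into two sigma bonds should release energy. It expected lost conjugation with the phenyl group and the weak nitrogen-oxygen single bond to temper that gain.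

The level is ωB97M-V/def2-TZVP//B3LYP-D3(BJ)/def2-SVP in the gas phase, the energies are given in electronic energy and a barrier is counted from the separated molecules, unless something else is named. The climb to the saddle point comes out as a barrier of 8.6 kcal/mol in electronic energy above the separated molecules at ωB97M-V/def2-TZVP//B3LYP-D3(BJ)/def2-SVP in the gas phase. The blind forecast of 22.0 kcal/mol for the barrier in electronic energy above the separated molecules at ωB97M-V/def2-TZVP//B3LYP-D3(BJ)/def2-SVP in the gas phase proved 13.4 kcal/mol too high.

The electronic value is where the ladder of energies starts. Zero-point energy is the vibrational energy that a molecule keeps even at absolute zero. Including that term yields a barrier of 10.2 kcal/mol in electronic energy with zero-point energy above the separated molecules at ωB97M-V/def2-TZVP//B3LYP-D3(BJ)/def2-SVP in the gas phase. Enthalpy comes next, with a barrier of 9.6 kcal/mol in enthalpy above the separated molecules at ωB97M-V/def2-TZVP//B3LYP-D3(BJ)/def2-SVP in the gas phase. Free energy then enters, with a barrier of 23.9 kcal/mol in free energy (harmonic, 1 atm) above the separated molecules at ωB97M-V/def2-TZVP//B3LYP-D3(BJ)/def2-SVP in the gas phase. Treating the low modes after Grimme gives a barrier of 24.6 kcal/mol in free energy (low modes after Grimme, 1 atm) above the separated molecules at ωB97M-V/def2-TZVP//B3LYP-D3(BJ)/def2-SVP in the gas phase. For the other standard state, the calculation has a barrier of 22.0 kcal/mol in free energy (harmonic, 1 M) above the separated molecules at ωB97M-V/def2-TZVP//B3LYP-D3(BJ)/def2-SVP in the gas phase and a barrier of 22.7 kcal/mol in free energy (low modes after Grimme, 1 M) above the separated molecules at ωB97M-V/def2-TZVP//B3LYP-D3(BJ)/def2-SVP in the gas phase.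

The method can be varied as well, with the geometries left untouched. Level after level on the same structures (the saddle point and the minima on both sides, from B3LYP-D3(BJ)/def2-SVP), the barrier in electronic energy above the separated molecules in the gas phase reads 2.1 kcal/mol at B3LYP-D3(BJ)/def2-SVP, 8.1 kcal/mol at B3LYP-D3(BJ)/def2-TZVP, 9.2 kcal/mol at M06-2X/def2-TZVP, 8.6 kcal/mol at ωB97X-D/6-311+G(d,p) and 8.6 kcal/mol at ωB97M-V/def2-TZVP. Taken one at a time, in electronic energy in the gas phase, the change from B3LYP-D3(BJ)/def2-SVP to B3LYP-D3(BJ)/def2-TZVP//B3LYP-D3(BJ)/def2-SVP raises the barrier, counted from the separated molecules, by 6.0 kcal/mol. Next, in electronic energy in the gas phase, the change from B3LYP-D3(BJ)/def2-SVP to M06-2X/def2-TZVP//B3LYP-D3(BJ)/def2-SVP raises the barrier, counted from the separated molecules, by 7.1 kcal/mol. Then, in electronic energy in the gas phase, the change from B3LYP-D3(BJ)/def2-SVP to ωB97X-D/6-311+G(d,p)//B3LYP-D3(BJ)/def2-SVP raises the barrier, counted from the separated molecules, by 6.5 kcal/mol.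

There remains the place where the step leads. The step shows a -30.1 kcal/mol reaction energy in electronic energy between the minima at the two ends of the path at B3LYP-D3(BJ)/def2-SVP in the gas phase. It shows a -34.8 kcal/mol reaction energy in electronic energy between the minima at the two ends of the path at ωB97M-V/def2-TZVP//B3LYP-D3(BJ)/def2-SVP in the gas phase. It also shows a -38.4 kcal/mol reaction energy in electronic energy between the separate, relaxed molecules of the two sides at ωB97M-V/def2-TZVP//B3LYP-D3(BJ)/def2-SVP in the gas phase. The blind forecast of -20.0 kcal/mol for the reaction energy in electronic energy between the separate, relaxed molecules of the two sides at ωB97M-V/def2-TZVP//B3LYP-D3(BJ)/def2-SVP in the gas phase proved 18.4 kcal/mol too high.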